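Two bonds have to be made and two broken in `C=[CH:2]C.N[N:4](O)[CH:1]=O>>C=[C:2](C)[CH:1]=O.N[NH:4]O`: C2-C1 forms, H2-N4 forms, C2-H2 breaks and N4-C1 breaks. A carbon-carbon bond forms, a hydrogen-nitrogen bond forms, a carbon-hydrogen bond breaks and a carbon-nitrogen bond breaks: this pattern the step shares with the other members of its class, steps that start from two molecules, all from a public data set, all recomputed alike. Of a structure only the changing bonds, and which of them have an atom in common, decide on membership; 10 non-hydrogen atoms is the largest member's size. One molecule, `C=[CH:2]C`, is propene. Its central carbon, C2, stands in the double bond to a methylene end, and it bears the methyl group and H2. The other molecule, `N[N:4](O)[CH:1]=O`, is a hydrazine derivative whose nitrogen N4 bears three groups: an amino group, a hydroxy group and a formyl group attached through its carbon C1. That carbon carries a hydrogen of its own and a double bond to oxygen. The step exchanges two substituents between the molecules: the formyl group goes to C2 and H2 goes to N4. At the saddle point the reacting atoms C2, C1, N4 and H2 form a ring of four atoms. C2-C1 is the new bond of `C=[C:2](C)[CH:1]=O`, an aldehyde, and it places the carbon-carbon double bond and the carbon-oxygen double bond on neighbouring carbons. H2-N4 is the new bond of `N[NH:4]O`, a hydrazine with a hydroxy group on N4, which now bears the former H2 in place of C1. Counted from the separated molecules: electronic energies, gas phase, geometries from B3LYP-D3(BJ)/def2-SVP throughout. 64.5 kcal/mol at M06-2X/def2-TZVP, 64.4 kcal/mol at ωB97M-V/def2-TZVP: this step's barrier moves by -0.1 kcal/mol between the two. Over 130 steps of the class, computed alike, that change has a median of 0.0 kcal/mol; its middle eight tenths run from -0.9 kcal/mol to +0.5 kcal/mol: this step lies inside that span. In the median the class hardly moves, by 0.0 kcal/mol: what matters is the allowance; for a next step of this class computed alike, add the class's median to its barrier at M06-2X/def2-TZVP and allow 0.9 kcal/mol either way for the barrier at ωB97M-V/def2-TZVP: the sum lay that near in eight of ten or more of the steps counted. This step's own barriers, 64.5 kcal/mol at M06-2X/def2-TZVP and 64.4 kcal/mol at ωB97M-V/def2-TZVP, differ by 0.1 kcal/mol; with the median added the sum reads 64.5 kcal/mol and misses by 0.1 kcal/mol: within the allowance. This step is one of the 130 steps counted.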